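Start with the groups that sit on the reacting atoms, in the reaction as drawn: `CCC/[C:7](C)=[S+:3]/[O-:2].C[C:5]#[CH:6]>>CCC[C@@:7]1(C)[S:3][O:2][CH:6]=[C:5]1C`. What do you see on C7? A methyl group, a propyl group and a double bond to S3. S3 carries a formal positive charge and is joined to O2, which carries a formal negative charge. The left-hand partner therefore offers you a chain of three atoms, C7, S3 and O2, with carbon at one end and oxygen at the other. Now the alkyne. C5 bears a methyl group, C6 bears one hydrogen, and a triple bond joins them.

What is joined to what in the product? Read it from C7. You find its methyl and propyl groups, S3, and a new bond to C5, so C7 carries four distinct groups. Walk round the ring from S3 and you reach O2, then C6, then C5, and you are back at C7. The ring of the product has five atoms, and the formal charges on S3 and O2 are gone. Notice the orientation: the carbon with the methyl group, C5, is bonded to C7, and the carbon with the hydrogen, C6, is bonded to O2.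

Which bonds change? Two bonds form, C7-C5 and O2-C6. C7-S3 drops to a single bond. C5-C6 is a triple bond in the alkyne and a double bond in the product. S3-O2 is drawn single on both sides. And the saddle point? There the reacting atoms form a ring of five atoms.

No structure was relaxed in a solvent: each number there rests on single points at the gas-phase geometries and is set against the gas phase; energies are electronic, at B3LYP-D3(BJ)/def2-SVP, the barrier counted from the complex of the two partners; 0.5 kcal/mol or less counts as about the same. For this step the calculation finds a barrier of 24.1 kcal/mol in the gas phase. The conductor-like model raises the barrier by 1.7 kcal/mol in acetonitrile and raises it by 0.9 kcal/mol in toluene. SMD raises the barrier by 1.7 kcal/mol in acetonitrile and raises it by 1.2 kcal/mol in toluene. For each solvent the two continuum models, the conductor-like one and SMD, give barriers within 0.5 kcal/mol of each other. Charges are IAO charges. The labelled atoms are the five reacting ones, C7, S3 and O2 of the left-hand partner and C5 and C6 of the alkyne, and at them C7-C5 and O2-C6 form, C7-S3 drops to a single bond and C5-C6 goes from a triple to a double bond. The labelled atoms bear 0.47 e less charge, whatever its sign, at the transition state than at the reactant end of the path. Take 100 steps computed alike whose labelled atoms bear over 0.10 e less charge, signs aside, at the transition state: acetonitrile in the conductor-like model lowers the barrier in 30 of them, leaves it about the same in 35 and raises it in 35; this step is among the 35 with the higher barrier; in SMD acetonitrile raises this step's barrier. Oxidised sulfur needs a larger basis than def2-SVP. B3LYP-D3(BJ)/def2-SVP puts this step's gas-phase barrier too low: on the same geometries ωB97M-V/def2-TZVP gives 31.6 kcal/mol.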